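`CC(C)(C)[NH2+:9][BH3-:7].O=[C:1]=[O:3]`

Let us start with what is on the board. N9 carries a tert-butyl group, H9 and one further hydrogen, and it is bonded to B7, which carries H7 and two further hydrogens. As drawn, N9 has a formal positive charge and B7 a formal negative one. Its partner is carbon dioxide, with C1 doubly bonded to O3 and to a second oxygen. Here is the reaction: `CC(C)(C)[NH2+:9][BH3-:7].O=[C:1]=[O:3]>>CC(C)(C)[NH:9][BH2:7].O=[CH:1][OH:3]`

The step drawn here, read from left to right, is a transfer of two hydrogens from an amine borane to carbon dioxide.

We can read the changes off the drawing: H9-O3 and H7-C1 form, H9-N9 and B7-H7 break, and C1-O3 drops to a single bond.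

From the structures alone, what height would we give this? The forecaster reasoned that the negative charge on boron would make H7 hydridic, and that the positive charge on nitrogen would make H9 protic. Carbon dioxide should be a reluctant hydride acceptor because it must bend and give up its delocalization. The forecaster judged that the tert-butyl group would leave the barrier close to that of the parent amine borane. It concluded that the climb would be hard. The forecaster reasoned that the amine borane side would release energy as its boron-nitrogen bond gained double-bond character, and that making formic acid would be roughly thermoneutral. The whole step should then run mildly downhill.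

Now we need a convention. Energies are given in electronic energy at ωB97M-V/def2-TZVP//B3LYP-D3(BJ)/def2-SVP in the gas phase, unless something else is named, and a barrier is counted from the separated molecules.

For this saddle point the calculation gives a barrier of 21.2 kcal/mol in electronic energy above the separated molecules at ωB97M-V/def2-TZVP//B3LYP-D3(BJ)/def2-SVP in the gas phase. The blind forecast of 28.0 kcal/mol for the barrier in electronic energy above the separated molecules at ωB97M-V/def2-TZVP//B3LYP-D3(BJ)/def2-SVP in the gas phase lies 6.8 kcal/mol over the calculated value.

Let us walk through the kinds of energy. With zero-point energy counted, we have a barrier of 19.7 kcal/mol in electronic energy with zero-point energy above the separated molecules at ωB97M-V/def2-TZVP//B3LYP-D3(BJ)/def2-SVP in the gas phase.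

The enthalpy of activation is the heat content of the saddle point minus that of the separated molecules.

Here we write a barrier of 18.8 kcal/mol in enthalpy above the separated molecules at ωB97M-V/def2-TZVP//B3LYP-D3(BJ)/def2-SVP in the gas phase. Free energy brings a barrier of 30.5 kcal/mol in free energy (harmonic, 1 atm) above the separated molecules at ωB97M-V/def2-TZVP//B3LYP-D3(BJ)/def2-SVP in the gas phase. The low modes give a barrier of 30.5 kcal/mol in free energy (low modes after Grimme, 1 atm) above the separated molecules at ωB97M-V/def2-TZVP//B3LYP-D3(BJ)/def2-SVP in the gas phase. A change of standard state brings us to a barrier of 28.6 kcal/mol in free energy (harmonic, 1 M) above the separated molecules at ωB97M-V/def2-TZVP//B3LYP-D3(BJ)/def2-SVP in the gas phase, and alongside it stands a barrier of 28.6 kcal/mol in free energy (low modes after Grimme, 1 M) above the separated molecules at ωB97M-V/def2-TZVP//B3LYP-D3(BJ)/def2-SVP in the gas phase.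

Now we keep the structures and change the method. On the geometries optimised at B3LYP-D3(BJ)/def2-SVP, the saddle point's and those of the minima on both sides, the barrier in electronic energy above the separated molecules in the gas phase comes to 14.2 kcal/mol at B3LYP-D3(BJ)/def2-SVP, 19.5 kcal/mol at M06-2X/def2-TZVP, 12.8 kcal/mol at PBE0-D3(BJ)/def2-SVP, 21.5 kcal/mol at ωB97X-D/def2-TZVP and 21.2 kcal/mol at ωB97M-V/def2-TZVP.

Taking the methods one at a time, going from B3LYP-D3(BJ)/def2-SVP to M06-2X/def2-TZVP//B3LYP-D3(BJ)/def2-SVP, in electronic energy in the gas phase, raises the barrier, counted from the separated molecules, by 5.3 kcal/mol. Along the same line, going from B3LYP-D3(BJ)/def2-SVP to PBE0-D3(BJ)/def2-SVP//B3LYP-D3(BJ)/def2-SVP, in electronic energy in the gas phase, lowers the barrier, counted from the separated molecules, by 1.4 kcal/mol. For the last of them, going from B3LYP-D3(BJ)/def2-SVP to ωB97X-D/def2-TZVP//B3LYP-D3(BJ)/def2-SVP, in electronic energy in the gas phase, raises the barrier, counted from the separated molecules, by 7.3 kcal/mol.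

Where does the step lead? We note a reaction energy in electronic energy between the minima at the two ends of the path at B3LYP-D3(BJ)/def2-SVP in the gas phase that comes to 4.1 kcal/mol. We also have a reaction energy in electronic energy between the minima at the two ends of the path at ωB97M-V/def2-TZVP//B3LYP-D3(BJ)/def2-SVP in the gas phase that comes to 4.7 kcal/mol. The calculation adds a reaction energy in electronic energy between the separate, relaxed molecules of the two sides at ωB97M-V/def2-TZVP//B3LYP-D3(BJ)/def2-SVP in the gas phase that comes to 0.4 kcal/mol. The blind forecast of -4.0 kcal/mol for the reaction energy in electronic energy between the separate, relaxed molecules of the two sides at ωB97M-V/def2-TZVP//B3LYP-D3(BJ)/def2-SVP in the gas phase lies 4.4 kcal/mol under the calculated value.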